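Frontier orbital energies open this case, and they belong to two molecules: partner A is `[CH:9]#[C:3]Cc1cc(F)cc(F)c1`, which bears C3 and C9, and partner B is `Cl[B:7](Cl)[Cl:4]`, which bears Cl4 and B7. The calculation places the HOMO of partner A at -7.0 eV at B3LYP-D3(BJ)/def2-SVP and the LUMO of partner B at -1.5 eV at B3LYP-D3(BJ)/def2-SVP. Of the two possible pairings across the partners, The gap from the HOMO of partner A to the LUMO of partner B at B3LYP-D3(BJ)/def2-SVP, 5.5 eV, is smaller than the gap from the HOMO of partner B to the LUMO of partner A at B3LYP-D3(BJ)/def2-SVP, 7.8 eV.

The step as drawn is `Fc1cc(F)cc(C[C:3]#[CH:9])c1.Cl[B:7](Cl)[Cl:4]>>Fc1cc(F)cc(C/[C:3](=[CH:9]/[Cl:4])[B:7](Cl)Cl)c1`. The step drawn here, read from left to right, is a haloboration of an alkyne, boron and the halogen adding to one side over four centres. Partner A carries a six-membered ring with two fluorine atoms. A methylene group joins that ring to C3, and C9 carries hydrogen. B7 holds three chlorine atoms, and Cl4 is one of them. Two bonds form, C3-B7 and C9-Cl4, and one breaks, B7-Cl4. The triple bond C3-C9 is drawn as a double bond in the product.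

Three questions stay open. How far apart are these atoms at the saddle point? How far has each bond come there? In what sequence do the changes run?

The optimised structure, with a single imaginary frequency of 239i cm-1, has lengths of 1.71 Å for C3-B7 and 2.44 Å for C9-Cl4 and 1.93 Å for B7-Cl4 at the transition state. For comparison, the breaking bond has B7-Cl4 measuring 1.75 Å at the reactant end of the path. To say how far each bond has come, note that the bond orders are of Wiberg's kind, in the IAO basis and the charges are IAO charges, at B3LYP-D3(BJ)/def2-SVP. In the calculation, C3-B7 stands at 64% of its change in bond order at the transition state, and C9-Cl4 stands at 24% of its change in bond order. Likewise, B7-Cl4 stands at 33% of its change in bond order. As for the sequence, along the path C3-B7 changes before C9-Cl4, and along the path B7-Cl4 lags behind C3-B7. Along the same route, along the path C9-Cl4 and B7-Cl4 change together. Viewed as a whole, the saddle point is central, and along the path the bonds change in one stage.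

Which partner has given electrons by this point? At this geometry, partner A has given up 0.32 e of charge at the transition state, and partner B has taken up 0.32 e of charge at the transition state.

How high is the climb, and where does the step end? Turning to energy, unless the sentence names something else, read every energy as electronic energy at ωB97X-D/def2-TZVP on geometries from B3LYP-D3(BJ)/def2-SVP in the gas phase and every barrier as measured from the complex of the two partners. The computed climb is a barrier that comes to 25.8 kcal/mol in electronic energy above the complex of the two partners at ωB97X-D/def2-TZVP//B3LYP-D3(BJ)/def2-SVP in the gas phase. The step closes with a reaction energy of -13.3 kcal/mol in electronic energy between the minima at the two ends of the path at ωB97X-D/def2-TZVP//B3LYP-D3(BJ)/def2-SVP in the gas phase.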